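How high is the barrier of this step, and what should I allow for on a next step like it?

Start with what is drawn: `c1cc([C@H:9]([CH:8]=[CH2:7])[O:1][C:2]#[N:3])co1>>c1cc(/[CH:9]=[CH:8]/[CH2:7][N:3]=[C:2]=[O:1])co1`.

The step drawn here, read from left to right, is a [3,3]-sigmatropic rearrangement of an allylic cyanate or thiocyanate to an isocyanate or isothiocyanate.

The reactant `[CH2:7]=[CH:8][C@H:9]([O:1][C:2]#[N:3])c1ccoc1` is an allylic cyanate. C9 bears four different groups: a hydrogen, a furan ring, a vinyl group made of C8 and C7, and the oxygen O1. The drawing fixes the configuration at that carbon. The furan ring has five atoms, one of them oxygen, and it is joined to C9 through a ring carbon that is not adjacent to the ring oxygen. No bond of that ring changes in this step. O1 carries the cyano group, with C2 triple-bonded to N3, and N3 is a terminal atom. At the other end of the allyl unit, C8 bears one hydrogen and C7 is a methylene end, double-bonded to C8.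

Now the bonds. N3-C7 forms, joining the nitrogen end of the cyano group to the methylene end of the vinyl group. O1-C9 breaks, parting the oxygen from the carbon that bears the furan ring. Between these two sites, C2-O1 rises to a double bond, N3-C2 drops from a triple to a double bond, C9-C8 rises to a double bond, and C8-C7 drops to a single bond. At the saddle point the reacting atoms form a ring of six atoms: O1, C2, N3, C7, C8 and C9.

The product `[O:1]=[C:2]=[N:3][CH2:7]/[CH:8]=[CH:9]/c1ccoc1` has a new isocyanate group, bonded through N3 to the methylene carbon C7. C9 now bears the furan ring, one hydrogen and the double bond to C8, with the furan ring and C7 trans on that double bond.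

Barriers from the reactant at its lowest located minimum, in electronic energy, in the gas phase, on geometries optimised at B3LYP-D3(BJ)/def2-SVP.

+5.5 kcal/mol: by so much this step's barrier moves from B3LYP-D3(BJ)/def2-SVP, 9.1 kcal/mol, to ωB97M-V/def2-TZVP, 14.6 kcal/mol.

In its class, 165 steps computed alike, the same change comes to +5.1 kcal/mol in the median and to between +4.1 kcal/mol and +6.9 kcal/mol in eight of ten: this step lies inside that span.

Add the class's median to a barrier at B3LYP-D3(BJ)/def2-SVP: in eight of ten or more of these steps the sum lay within 1.8 kcal/mol of the barrier at ωB97M-V/def2-TZVP; on a next step of the class allow for as much.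

Held against this step: the sum, 14.2 kcal/mol, lies 0.4 kcal/mol from the barrier at ωB97M-V/def2-TZVP, 14.6 kcal/mol: inside the allowance.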